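`CC(=O)[N-:7]/[N+:3](C)=[N:1]/C.C[C:4](CC#N)=[CH2:9]>>CC(=O)[N:7]1[N:3](C)[N:1](C)[CH2:9][C@:4]1(C)CC#N`

`CC(=O)[N-:7]/[N+:3](C)=[N:1]/C.CO[C:4](C)=[CH2:9]>>CO[C@:4]1(C)[N:7](C(C)=O)[N:3](C)[N:1](C)[CH2:9]1`

The two reactions drawn here belong to one class: read from left to right, each is a 1,3-dipolar cycloaddition of an azimine to an alkene.

Common to both: the dipole is one azimine, a chain of three nitrogens. N1 carries a methyl group and is drawn double-bonded to N3, the positive centre, which has a methyl group of its own. N7, the negative end, carries an acetyl group. Each alkene has a methylene end, C9, and at the other end C4, which bears a methyl group and one other group. In both reactions two bonds form, N1-C9 and N7-C4. No bond is drawn as breaking; N1-N3 drops to a single bond, and C9-C4 drops to a single bond.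

The one group that is changed is that other group on C4. The cyanomethyl member has a cyanomethyl group there, joined through its methylene carbon, which holds the cyano group. The methoxy member has a methoxy group there, joined through oxygen. Either way the changed group sits directly on C4, an atom that gains a bond.

Each product is a saturated ring of five atoms, running N7, N3, N1, C9, C4. The acetyl group stays on N7 and the methyl groups stay on N3 and N1. C4 is now a stereocentre, drawn with one configuration, bearing its methyl group and the changed group.

Both kinds of energy are asked on one set of geometries, optimised at B3LYP-D3(BJ)/def2-SVP, with the harmonic frequencies from there; which barrier is the lower is said only for gaps over 1.0 kcal/mol; the barriers are told at B3LYP-D3(BJ)/def2-SVP, in the gas phase, all of them; the two barriers have one kind of zero: the separated molecules; 298.15 K and 1 atm, ideal gas, are the conditions of the free energies; the free energy, unlike the electronic energy, counts that two separate molecules give up free motion to reach one saddle point.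

In electronic energy the barrier is 4.2 kcal/mol for the cyanomethyl member and 8.7 kcal/mol for the methoxy member; between the two lies a gap of 4.5 kcal/mol, the cyanomethyl member being the lower.

In free energy, the cyanomethyl member has a barrier of 20.7 kcal/mol and the methoxy member one of 24.6 kcal/mol; the gap is 3.9 kcal/mol, and the lower barrier is the cyanomethyl member's.

Between electronic energy and free energy the two barriers move by +16.5 kcal/mol (the cyanomethyl member) and +15.9 kcal/mol (the methoxy member); the gap between the two, counted as the methoxy member's barrier less the cyanomethyl member's, changes from +4.5 kcal/mol to +3.9 kcal/mol, by 0.6 kcal/mol.

For the 189 pairs counted in this class, which 162 reactions make up, barriers move by 15.6 kcal/mol in the median, gaps by 0.5 kcal/mol, each taken without its sign; in eight of ten pairs the gap moves by 1.0 kcal/mol at most; where the gap is called in electronic energy, in 117 pairs, the order holds in free energy in 98, turns in none and is too close to call in 19; the count holds this pair too.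

Where a further pair of the class comes in, the gap in electronic energy stands for the gap in free energy, give or take 1.0 kcal/mol in eight cases of ten; the barriers themselves move at least twice as far: 15.6 kcal/mol in the median against 0.5 kcal/mol; what is counted is how the change of the kind of energy carries through a pair, not the error of the harmonic treatment.

Worked on this pair: a move of 0.6 kcal/mol, within the 1.0 kcal/mol that eight of ten keep; the pair's order holds: the cyanomethyl member has the lower barrier in electronic energy and in free energy.

How often such an estimate holds was counted on some computed cases of the class; for further cases it may hold less often.

Each member's transition state is the exo one; the endo paths are not compared here. Endo and exo go by the alkene's methyl group here, and not by the group that is varied. The electronic barriers are better taken from ωB97M-V/def2-TZVP, which on the same geometries gives 12.6 kcal/mol for the cyanomethyl member and 17.3 kcal/mol for the methoxy member.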